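What sits at the reacting atoms? You can read it straight off the drawing: `[CH:8]#[N+:1][NH-:3].N#C[C:9]1=[CH:5]C(=O)C=CC1=O>>N#C[C@@:9]12C(=O)C=CC(=O)[C@@H:5]1[CH:8]=[N:1][NH:3]2`. As drawn, from left to right, this step is a 1,3-dipolar cycloaddition of a nitrile imine to an alkene. On the left you have the nitrile imine, a chain of three heavy atoms: C8 carries one hydrogen and a triple bond to N1, N1 carries a positive formal charge, and N3 carries one hydrogen and a negative formal charge. Its partner is a benzoquinone with one cyano group, a six-membered ring with two carbonyl groups. The alkene bond you want in that ring is C5-C9: C9 bears the cyano group, C5 bears a hydrogen, and each of the two stands next to one carbonyl carbon. And on the right? You find one molecule with no formal charges, a five-membered ring fused to the six-membered ring along C5-C9. Which bonds are new? C8-C5 forms and N3-C9 forms. Which are gone? No atom loses a partner: C5-C9 drops to a single bond, and C8-N1, triple on the left, is drawn double on the right. C9 now holds the cyano group, N3, C5 and a carbonyl carbon, while C5 holds a hydrogen, C8, C9 and the other carbonyl carbon. A reaction energy is the difference between the separate, relaxed molecules of the two sides; electronic energies in the gas phase are used throughout; one set of geometries, optimised at B3LYP-D3(BJ)/def2-SVP, serves both levels. This step's reaction energy reads -54.1 kcal/mol at B3LYP-D3(BJ)/def2-SVP and -61.6 kcal/mol at ωB97M-V/def2-TZVP: the reaction energy shifts by -7.5 kcal/mol. Over 323 counted steps of this class, the median shift is -5.1 kcal/mol and eight of ten fall between -6.4 kcal/mol and -2.9 kcal/mol; this step, one of those counted, lies under that span. For a further step in this class, take 5.1 kcal/mol off the value at B3LYP-D3(BJ)/def2-SVP, and the result estimates its reaction energy at ωB97M-V/def2-TZVP, allowing 2.2 kcal/mol, that span's farthest reach from its median; the margin tells how well the one level can stand in for the other in this class, not how accurate either is. Applied to this step, the rule turns -54.1 kcal/mol into -59.2 kcal/mol (less 5.1 kcal/mol); the value computed at ωB97M-V/def2-TZVP is -61.6 kcal/mol, a gap of 2.4 kcal/mol, outside the margin.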